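The pentafluorophenyl member: `C/[C:3](c1c(F)c(F)c(F)c(F)c1F)=[S+:8]\[O-:6].C[C:5]#[C:1]Br>>C[C@@:3]1(c2c(F)c(F)c(F)c(F)c2F)[S:8][O:6][C:1](Br)=[C:5]1C`

The cyanomethyl member: `C/[C:3](CC#N)=[S+:8]\[O-:6].C[C:5]#[C:1]Br>>C[C@@:3]1(CC#N)[S:8][O:6][C:1](Br)=[C:5]1C`

Read from left to right, both reactions drawn here are of one class: each is a 1,3-dipolar cycloaddition of a sulfine (a thiocarbonyl oxide) to an alkyne.

The single change between the two structures is the group on C3, an atom that gains a bond in the reaction: the pentafluorophenyl member carries a pentafluorophenyl group there, the cyanomethyl member a cyanomethyl group. The pentafluorophenyl group is a benzene ring bound to C3 through one ring carbon, with a fluorine atom on each of the other five ring carbons. The cyanomethyl group is a methylene carbon bound to C3 and bearing a cyano group. The rest of the drawing is common to the two members. In each sulfine, C3 bears a methyl group and is double-bonded to S8, and S8 is bonded to O6, with a formal positive charge on S8 and a formal negative charge on O6. The partner in both reactions is one alkyne, with a triple bond between C5 and C1, a methyl group on C5 and a bromine atom on C1. Two bonds form: C3-C5 and O6-C1. C3-S8 drops to a single bond, and C5-C1 is drawn as a double bond in the product. Each product is a neutral ring of five atoms, in the sequence C3, S8, O6, C1, C5. Its C3 bears the methyl group and the changed group, C1 keeps the bromine atom, and C5 keeps its methyl group.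

The zero of both barriers is the separated molecules; the geometries come from B3LYP-D3(BJ)/def2-SVP for both levels; the barriers are given in electronic energy, in the gas phase; which barrier is the lower is said only for gaps over 1.0 kcal/mol.

For the pentafluorophenyl member the barrier at B3LYP-D3(BJ)/def2-SVP is 15.7 kcal/mol, for the cyanomethyl member it is 17.5 kcal/mol, a gap of 1.8 kcal/mol with the pentafluorophenyl member as the lower.

At B3LYP-D3(BJ)/def2-TZVP the barrier is 23.5 kcal/mol for the pentafluorophenyl member and 24.1 kcal/mol for the cyanomethyl member; at 0.6 kcal/mol apart the two are too close to call.

With the change of level the pentafluorophenyl member's barrier moves by +7.8 kcal/mol and the cyanomethyl member's by +6.6 kcal/mol; the cyanomethyl member's barrier less the pentafluorophenyl member's makes a gap of +1.8 kcal/mol before the change and of +0.6 kcal/mol after, a move of 1.2 kcal/mol.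

Over 562 counted pairs, made of 457 reactions of this class, 8.1 kcal/mol is the median size of a barrier's move and 0.6 kcal/mol that of a gap's; eight of ten gaps move by 1.0 kcal/mol or less; among the 276 pairs with a called gap at B3LYP-D3(BJ)/def2-SVP the order is the same at B3LYP-D3(BJ)/def2-TZVP for 217, the other way round for none and too close to call for 59; the count takes in this pair too.

As for a further pair of this class, what the gap is at B3LYP-D3(BJ)/def2-SVP serves as the estimate at B3LYP-D3(BJ)/def2-TZVP, and eight of ten stay within 1.0 kcal/mol of that; a barrier by itself moves by 8.1 kcal/mol in the median, at least twice as far as a gap (0.6 kcal/mol); what is counted is what the change of level does to a pair's gap, not the error of either level.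

This pair's own move of the gap, 1.2 kcal/mol, lies beyond the 1.0 kcal/mol that covers eight cases of ten; the order of the two is called at B3LYP-D3(BJ)/def2-SVP and too close to call at B3LYP-D3(BJ)/def2-TZVP.

How often such an estimate holds was counted on some computed cases of the class; for further cases it may hold less often.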